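`[CH2:8]=[N+:4]=[N-:1].CC/[CH:9]=[CH:5]/[N+](=O)[O-]>>CC[C@H:9]1[N:1]=[N:4][CH2:8][C@@H:5]1[N+](=O)[O-]`

`[CH2:8]=[N+:4]=[N-:1].CO/[CH:9]=[CH:5]/[N+](=O)[O-]>>CO[C@@H:9]1[N:1]=[N:4][CH2:8][C@H:5]1[N+](=O)[O-]`

The two reactions shown share their class: either one, taken from left to right as drawn, is a 1,3-dipolar cycloaddition of a diazo compound to an alkene.

The single change between the two structures is the group on C9: an ethyl group, bonded through carbon, in the ethyl member, and a methoxy group, bonded through oxygen, in the methoxy member. Each left-hand side holds two separate molecules. One is the diazo compound, a chain of C8, N4 and N1 with a methylene end at C8, a positive formal charge on N4 and a negative one on N1. The other is an alkene with C9 doubly bonded to C5 and a nitro group on C5. Each right-hand side holds one molecule, a five-membered ring running from C9 through N1, N4, C8 and C5 back to C9. Two bonds are new on the right-hand side: C8-C5 forms and N1-C9 forms. C8-N4 drops to a single bond, C5-C9 drops to a single bond, and the formal charges on N4 and N1 are lost. On the left-hand side the changed group stands on C9, an alkene carbon. On the right-hand side it stands on the same atom, now a ring carbon bonded to N1 and C5: directly on an atom whose bonds change.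

In the solvent model no structure is relaxed again: reactants and products stand as optimised in the gas phase; lower means further towards the negative; at 1.0 kcal/mol or less apart, two reaction energies are too close to call; what is compared throughout is the electronic reaction energy at B3LYP-D3(BJ)/def2-SVP; one definition serves both members: right-hand side less left-hand side, taken between the separate, relaxed molecules of the two sides.

Taken in the gas phase, the reaction energy is -34.0 kcal/mol in the ethyl member's case and -28.1 kcal/mol in the methoxy member's: a difference of 5.9 kcal/mol, and the ethyl member lies lower.

In a conductor-like polarizable continuum model of toluene the ethyl member shows a reaction energy of -34.5 kcal/mol, the methoxy member one of -27.7 kcal/mol: the ethyl member is lower in reaction energy by 6.8 kcal/mol.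

The methoxy member's reaction energy less the ethyl member's equals the energy of an exchange on paper, in which the methoxy member's reaction runs forwards and the ethyl member's backwards.

The step from the gas phase to the conductor-like model of toluene changes the reaction energy of the ethyl member by -0.5 kcal/mol and that of the methoxy member by +0.4 kcal/mol; with its sign, the difference is +5.9 kcal/mol before and +6.8 kcal/mol after the change, 0.9 kcal/mol apart.

From 150 reactions of this class 132 pairs were formed and counted: by size, reaction energies shift by 0.9 kcal/mol in the median and differences change by 0.3 kcal/mol; eight in ten differences change by no more than 0.7 kcal/mol; a lower member is named in the gas phase in 92 pairs; in the conductor-like model of toluene that member stays lower in 88, gives way in none, and the call is too close in 4; this pair is part of that count.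

On a further pair from this class, take the difference in the conductor-like model of toluene to be its value in the gas phase: within 0.7 kcal/mol of that value eight times out of ten; the ranking is kept in 88 of 92 ranked pairs; the 0.3 kcal/mol of a difference compares with 0.9 kcal/mol for a reaction energy on its own: at least double; the 0.7 kcal/mol reflects how the differences scatter, not how accurate the continuum model is.

This pair: a change of 0.9 kcal/mol in the difference, outside the 0.7 kcal/mol that covers eight pairs in ten; in the gas phase as in the conductor-like model of toluene, the lower reaction energy belongs to the ethyl member.

How often such an estimate holds was counted on some computed cases of the class; for further cases it may hold less often.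

On the same geometries the more reliable ωB97M-V/def2-TZVP gives gas-phase reaction energies of -39.3 kcal/mol for the ethyl member and -35.1 kcal/mol for the methoxy member.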